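`CC(=O)/[CH:5]=[N+:2](/C)[O-:8].C[C:3](C)=[CH:1]CC#N`

C5 carries an acetyl group and a hydrogen, and it is double-bonded to N2. N2 bears a positive formal charge, a methyl group and O8, which bears the negative formal charge. In the other partner C3 carries two methyl groups and is double-bonded to C1, which carries a hydrogen and a cyanomethyl chain. The reaction as drawn is `CC(=O)/[CH:5]=[N+:2](/C)[O-:8].C[C:3](C)=[CH:1]CC#N>>CC(=O)[C@H:5]1[N:2](C)[O:8][C@@H:1](CC#N)[C:3]1(C)C`.

The step drawn here, read from left to right, is a 1,3-dipolar cycloaddition of a nitrone to an alkene.

Which bonds change? C5-C3 forms and O8-C1 forms, and these new bonds close a ring of five atoms: C5, N2, O8, C1 and C3. C5-N2 drops to a single bond, and C3-C1 drops to a single bond.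

How high should the climb be? The forecaster reasoned that C3 was the demanding end of the alkene, since it already bore two methyl groups. It expected a bond from C5 to that carbon to add a penalty to the barrier.

How much energy should the step release? The forecaster reasoned that trading two pi bonds for two sigma bonds would release energy. It thought that the lost conjugation of the acetyl group and the heavily substituted ring would temper that release.

The setting, unless another is named: electronic energy, ωB97M-V/def2-TZVP//B3LYP-D3(BJ)/def2-SVP, the gas phase, with a barrier measured from the separated molecules.

What is the climb in the calculation? The calculation finds a barrier that comes to 15.7 kcal/mol in electronic energy above the separated molecules at ωB97M-V/def2-TZVP//B3LYP-D3(BJ)/def2-SVP in the gas phase. For that climb, the blind forecast of 21.0 kcal/mol for the barrier in electronic energy above the separated molecules at ωB97M-V/def2-TZVP//B3LYP-D3(BJ)/def2-SVP in the gas phase turned out 5.3 kcal/mol too high.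

From where else can the count start? The two partners can meet in a complex, and that minimum is a starting point of its own. From there the saddle point shows a barrier that comes to 23.2 kcal/mol in electronic energy above the complex of the two partners at ωB97M-V/def2-TZVP//B3LYP-D3(BJ)/def2-SVP in the gas phase. The distance between the two zeros can also be read at the level of the geometry. Counted from the complex of the two partners the barrier in electronic energy at B3LYP-D3(BJ)/def2-SVP in the gas phase is 10.2 kcal/mol higher than counted from the separated molecules. One caution: in a basis of this size each partner borrows the other's basis functions once the two are close, which lowers the complex and the transition state by a few kcal/mol against the separated molecules (basis-set superposition).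

What does the level of theory do on unchanged structures? Level after level on the same structures (the saddle point and the minima on both sides, from B3LYP-D3(BJ)/def2-SVP), the barrier in electronic energy above the separated molecules in the gas phase reads 10.5 kcal/mol at B3LYP-D3(BJ)/def2-SVP, 23.6 kcal/mol at B3LYP/6-31G(d), 10.9 kcal/mol at B3LYP-D3(BJ)/6-31G(d), 15.1 kcal/mol at PBE0-D3(BJ)/def2-TZVP and 15.7 kcal/mol at ωB97M-V/def2-TZVP.

Three of these changes can be followed from the geometry's own level. To begin, in electronic energy in the gas phase, the change from B3LYP-D3(BJ)/def2-SVP to B3LYP/6-31G(d)//B3LYP-D3(BJ)/def2-SVP raises the barrier, counted from the separated molecules, by 13.1 kcal/mol. Next, in electronic energy in the gas phase, the change from B3LYP-D3(BJ)/def2-SVP to B3LYP-D3(BJ)/6-31G(d)//B3LYP-D3(BJ)/def2-SVP moves the barrier, counted from the separated molecules, by 0.4 kcal/mol: the two values count as about the same. And in electronic energy in the gas phase, the change from B3LYP-D3(BJ)/def2-SVP to PBE0-D3(BJ)/def2-TZVP//B3LYP-D3(BJ)/def2-SVP raises the barrier, counted from the separated molecules, by 4.6 kcal/mol.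

Where does the step lead? The path ends with a -25.7 kcal/mol reaction energy in electronic energy between the minima at the two ends of the path at ωB97M-V/def2-TZVP//B3LYP-D3(BJ)/def2-SVP in the gas phase. The two sides show a -33.2 kcal/mol reaction energy in electronic energy between the separate, relaxed molecules of the two sides at ωB97M-V/def2-TZVP//B3LYP-D3(BJ)/def2-SVP in the gas phase. The blind forecast of -21.0 kcal/mol for the reaction energy in electronic energy between the separate, relaxed molecules of the two sides at ωB97M-V/def2-TZVP//B3LYP-D3(BJ)/def2-SVP in the gas phase turned out 12.2 kcal/mol too high.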